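What barrier does the step `[H]/N=[C:7](\N)[N:2](O)CC.[CH4:1]>>[H]/N=[C:7](\N)[CH3:1].CC[NH:2]O` carry, in which C1-C7 forms, N2-H1 forms, H1-C1 breaks and N2-C7 breaks? What changes in this step is this: a carbon-carbon bond forms, a hydrogen-nitrogen bond forms, a carbon-hydrogen bond breaks and a carbon-nitrogen bond breaks; the class of this step holds steps that start from two molecules, taken from a public data set and computed anew, that share one pattern of such changes with it. The sorting looks at the changing bonds and at which of them share an atom, at nothing beyond in the molecules; the members hold up to 10 non-hydrogen atoms. The first reactant, `[H]/N=[C:7](\N)[N:2](O)CC`, is a guanidine: C7 stands at its centre with three nitrogen neighbours, namely an imine nitrogen bearing one hydrogen, an amino group and N2. C7 bears no hydrogen, and its double bond runs to the imine nitrogen. N2 carries, beside C7, a hydroxyl group and an ethyl group, and it bears no hydrogen in this molecule. The second reactant, `[CH4:1]`, is methane: C1 has four hydrogens and no other neighbour, and H1 is one of those four. Both reactants are drawn without formal charge. At the saddle point the reacting atoms form a ring of four atoms, running C1, H1, N2, C7 and back to C1. The new C1-C7 bond gives `[H]/N=[C:7](/[CH3:1])N`, an amidine in which C7 bears the methyl group of C1 in place of N2. The new N2-H1 bond gives `CC[NH:2]O`, a hydroxylamine in which N2 bears the former H1 in place of C7. The two barriers are taken from the separated molecules; one level serves throughout, B3LYP-D3(BJ)/def2-SVP, for geometries and harmonic frequencies too; free energies are for ideal gases at 1 atm each, 298.15 K; in this class two molecules meet at the saddle point. To reach a free energy of activation the electronic barrier is corrected for zero-point energy, for thermal enthalpy and, through minus the temperature times its change, for entropy. In free energy the barrier of this step reads 86.3 kcal/mol, in electronic energy 77.1 kcal/mol: they differ by the correction, +9.2 kcal/mol. The entropy term alone comes to +10.4 kcal/mol: at the saddle point two molecules move as one unit, and free motion has turned into vibration. Among 130 steps of this class the correction runs from +8.3 kcal/mol to +11.2 kcal/mol in four cases of five, with +9.7 kcal/mol as its median; the step told here lies inside that range. A margin of 1.5 kcal/mol around the electronic barrier plus 9.7 kcal/mol took in at least four in five of these steps: keep it for a further step. 77.1 kcal/mol plus 9.7 kcal/mol makes 86.8 kcal/mol; computed: 86.3 kcal/mol; the gap, 0.5 kcal/mol, lies inside the margin.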